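`CC(C)(C)Oc1cc[c:2](-[c:5]2[n:7][o:9][c:8](=O)[o:4]2)o1`

Groups at the reacting atoms, straight off the drawing. C2 is a furan carbon with no hydrogen on it. One of its neighbours is the furan oxygen, and the carbon on the other side of that oxygen carries a tert-butoxy group. C2 also bears the dioxazolone, linked through C5. The step as drawn: `CC(C)(C)Oc1cc[c:2](-[c:5]2[n:7][o:9][c:8](=O)[o:4]2)o1>>CC(C)(C)Oc1cc[c:2]([N:7]=[C:5]=[O:4])o1.O=[C:8]=[O:9]`. As drawn, from left to right, this step is a loss of carbon dioxide from a dioxazolone to an isocyanate (the Lossen type).

The dioxazolone is a five-membered ring of two carbons, two oxygens and one nitrogen. Going round it from the furan link: C5, N7, O9, C8, O4, and back to C5. C5 is bonded to C2, N7 and O4, and it has no hydrogen. C8 is the carbonyl carbon: it has its own exocyclic oxygen and is flanked by the ring oxygens O9 and O4. N7 has no substituent beyond its two ring neighbours, C5 and O9.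

Now the changes. C2-C5 breaks and C2-N7 forms, so the furan carbon trades its link to C5 for a link to the nitrogen. N7-O9 breaks and C8-O4 breaks. Those are two ring bonds, so the ring comes apart into two pieces: N7, C5 and O4 in one, O9 and C8 in the other. C5-O4 rises to a double bond. O9-C8 rises to a double bond.

New in the first product, `CC(C)(C)Oc1cc[c:2]([N:7]=[C:5]=[O:4])o1`, is the isocyanate on the furan: C2 now bears N7, and C5 has two double bonds, one to N7 and one to O4. The second product, `O=[C:8]=[O:9]`, is carbon dioxide, with C8 bearing O9 and its exocyclic oxygen.

Counted from the reactant at its lowest located minimum: electronic energies, gas phase, geometries from B3LYP-D3(BJ)/def2-SVP throughout. Between B3LYP/def2-SVP and B3LYP-D3(BJ)/def2-SVP this step's barrier moves by 0.0 kcal/mol: from 37.8 kcal/mol to 37.8 kcal/mol. Over 132 steps of the class, computed alike, that change has a median of -0.3 kcal/mol; its middle eight tenths run from -0.5 kcal/mol to -0.1 kcal/mol: this step lies over the upper end of that span. The barrier at B3LYP/def2-SVP with the class's median added came within 0.2 kcal/mol of the barrier at B3LYP-D3(BJ)/def2-SVP in eight of ten or more of these steps: allow for as much on a next step of the class. For this step the sum did not come within the allowance: 37.5 kcal/mol, 0.3 kcal/mol from its barrier at B3LYP-D3(BJ)/def2-SVP.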